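I begin with the drawing. `c1c(ccc(c1)Cl)-c1ccc(s1)/[CH:10]=[N:4]\c1ccc(cc1)F.[C@H]1([C:6]([OH:8])=O)[N:5](/[CH:7]=[CH:9]/C)CCC1>>[CH:7](=[N+:5]1\[C@H]([C:6](=O)[O-:8])CCC1)/[C@H:9]([C@H:10](c1ccc(-c2ccc(Cl)cc2)s1)[NH:4]c1ccc(F)cc1)C`

In the substrate, C10 is the imine carbon. It carries a five-membered sulfur ring, and that ring bears a chlorophenyl group. N4 carries a fluorophenyl group. In the propanal proline enamine, C9 bears a methyl group and is double-bonded to C7, and C7 sits on N5. The amine part of this partner is a five-membered ring. The ring carbon next to N5 holds the acid group, made up of C6 and O8, and O8 bears H8.

Now I read off the changes. C10-C9 forms. N4-H8 forms. H8-O8 breaks. C7-C9 falls to a single bond, N5-C7 rises to a double bond, and N4-C10 turns into a single bond. The product has a formal positive charge on N5 and a formal negative charge on O8.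

In kind, the step is an addition of a proline enamine to an imine.

How high is the barrier of this one saddle point? Which kind of energy do I quote, and from which zero do I count?

Numbers mean gas-phase electronic energy, measured from the isolated molecules, where nothing else is named. Both energies and geometries are those of OrbMol v2, which is a neural network potential.

I take the bare electronic energy as my base: this step has a barrier of 9.5 kcal/mol, in electronic energy, above the isolated molecules. The barrier is that of a single starting conformer.

Now the kind of energy. In the treatment of low modes after Grimme, each vibration's entropy lies between that of a harmonic oscillator and that of a free rotor, the softer the vibration the closer to the rotor, while zero-point energy and enthalpy stay harmonic. The barrier counted from the separate molecules rises by 16.1 kcal/mol once free energy (298 K and 1 atm, low modes after Grimme) replaces electronic energy. The step now stands at a barrier of 25.6 kcal/mol, in free energy, above the separate molecules.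

Now the zero. So far I have counted from the two molecules apart. The other zero is the two partners held together. Counting from the complex of both partners instead of the separated molecules puts 10.1 kcal/mol on the electronic barrier. The same saddle point has a barrier of 19.6 kcal/mol, in electronic energy, above the complex of the two partners. In free energy it has a barrier of 21.8 kcal/mol, in free energy, above the complex of the two partners.

One question remains: where does the step land?

The step has a reaction energy of -1.0 kcal/mol, in electronic energy, from start to end of the path (counted from the reactants' complex, not from the separate molecules). The potential approximates ωB97M-V with def2-TZVPD. The energy of the saddle point was lowered by three tenths of a kcal/mol, to agree with DFT on similar steps. Electronic energies hold no zero-point energy, and a hydrogen moves in this step.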